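We start with what the drawing gives us, and we take the formyl member: `CO[C:5]([O:8][CH2:9][C:2](C=O)=[CH2:7])=[CH2:1]`. C5 carries a methoxy group, the methylene end C1 and O8. O8 leads through the methylene C9 to C2, and C2 is double-bonded to the methylene C7. Here C2 also carries the formyl group. The 4-pyridyl member, `[CH2:1]=[C:5](OC)[O:8][CH2:9][C:2](=[CH2:7])c1ccncc1`, has the same frame with a 4-pyridyl group on C2, and that is the one change we have made.

As drawn, the step is `CO[C:5]([O:8][CH2:9][C:2](C=O)=[CH2:7])=[CH2:1]>>CO[C:5](=[O:8])[CH2:1][CH2:7][C:2](C=O)=[CH2:9]`. Let us read it off the board: C1-C7 forms and O8-C9 breaks. The varied group sits on C2, an atom at which neither of these two bonds forms or breaks. C2 stands next to C7 and next to C9, the two carbons at those bonds.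

The forecaster reasoned that a group on this central carbon would have no direct hold on the ends of the allyl fragment. It expected a muted effect. The forecaster argued that the formyl group would be a strong acceptor in full conjugation with the C2-C7 double bond, and that this stabilization would be partly given up at the transition state. The 4-pyridyl group was thought to be a weaker acceptor that would cost less at the transition state. The forecaster concluded that the 4-pyridyl member would have the lower barrier, and it guessed a gap between the two members.

For the energies, here the level is ωB97M-V/def2-TZVP//B3LYP-D3(BJ)/def2-SVP in the gas phase, energies are told in electronic energy and a barrier is measured from the reactant at its lowest located minimum, save where something else is named. The blind forecast that the 4-pyridyl member would have the lower barrier does not hold: the barrier in electronic energy above the reactant at its lowest located minimum at ωB97M-V/def2-TZVP//B3LYP-D3(BJ)/def2-SVP in the gas phase for the formyl member, 21.0 kcal/mol, is lower than that for the 4-pyridyl member, 23.9 kcal/mol. As to the size of the gap, the blind forecast of 1.5 kcal/mol for the gap by which the 4-pyridyl member would lie below the other, both barriers taken in electronic energy above the reactant at its lowest located minimum at ωB97M-V/def2-TZVP//B3LYP-D3(BJ)/def2-SVP in the gas phase, came out 4.4 kcal/mol too large. Going from the 4-pyridyl group to the formyl group on C2, the barrier in electronic energy above the reactant at its lowest located minimum at ωB97M-V/def2-TZVP//B3LYP-D3(BJ)/def2-SVP in the gas phase of the formyl member lies 2.9 kcal/mol below that of the 4-pyridyl member.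

For the transition states, the bond orders are of Wiberg's kind, in the IAO basis and the charges are IAO charges, at B3LYP-D3(BJ)/def2-SVP. Where does each transition state stand on the path? The transition state is early in both members. We take up C1-C7 and the charges on the reacting atoms. The two members are about the same in the share of its change in bond order that C1-C7 has made, the charge on C1, the charge on O8 and the charge on C9, all at the transition state. Now C7, the end of the double bond at C2. The charge on C7 at the transition state of the 4-pyridyl member, -0.22 e, is more negative than that at the transition state of the formyl member, -0.19 e. And where does each step end? The reaction energy in electronic energy between the reactant and the product, each at its lowest located minimum at ωB97M-V/def2-TZVP//B3LYP-D3(BJ)/def2-SVP in the gas phase for the 4-pyridyl member, -37.2 kcal/mol, is higher than that for the formyl member, -38.3 kcal/mol. We take one more look at the two barriers. The barrier in electronic energy above the reactant at its lowest located minimum at B3LYP-D3(BJ)/def2-SVP in the gas phase for the 4-pyridyl member, 20.5 kcal/mol, is higher than that for the formyl member, 17.4 kcal/mol. We come now to the breaking bond O8-C9, at the carbon next to C2. The share of its change in bond order that O8-C9 has made at the transition state of the formyl member, 30%, is smaller than that at the transition state of the 4-pyridyl member, 40%. How does the barrier go with the share of change in O8-C9 at the transition state?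

In this pair the lower barrier in electronic energy above the reactant at its lowest located minimum at ωB97M-V/def2-TZVP//B3LYP-D3(BJ)/def2-SVP in the gas phase goes with the smaller share of its change in bond order that O8-C9 has made at the transition state.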